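The thing to read off the drawing is what sits on the atoms that react: `C[C:3]#[N+:7][CH-:8]/[C:4](C(F)F)=[N:6]/C>>C[c:3]1[n:7][cH:8][c:4](C(F)F)[n:6]1C`. The step drawn here, read from left to right, is a ring closure of a C-imidoyl nitrile ylide to an imidazole.

The reactant is an open chain of five backbone atoms, running from C3 through N7, C8 and C4 to N6. C3 sits at one end and carries a methyl group; its other neighbour is N7, and the bond between them is drawn triple. N7 bears the formal plus charge and has no group of its own, with C3 and C8 as its two neighbours. C8 carries one hydrogen and the formal minus charge, and it links N7 to C4. C4 carries the difluoromethyl group, the one substituent in the middle of the chain, and it is double-bonded to N6. N6 sits at the other end and carries a methyl group. The two chain ends, C3 and N6, therefore each hold a methyl group, and the difluoromethyl group stands on the carbon next to N6.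

One bond forms: C3-N6, which joins the two chain ends. No bond breaks. The other three changes are changes of order. C4-N6 drops to a single bond. C8-C4, drawn single in the reactant, gains double-bond character. C3-N7 is triple in the reactant and a ring bond in the product.

The product has a new five-membered ring, closed through C3-N6. N6 now bears three ring and substituent bonds, to C3, to C4 and to its methyl group, and the formal charges on N7 and C8 are gone.

The geometries come from B3LYP-D3(BJ)/def2-SVP; the barriers, electronic energies in the gas phase, count from the reactant at its lowest located minimum. 2.5 kcal/mol at B3LYP/def2-SVP, 1.5 kcal/mol at B3LYP-D3(BJ)/def2-SVP: this step's barrier moves by -1.0 kcal/mol between the two. Its class, 43 steps computed alike, has a median of -0.9 kcal/mol for that change, with eight of ten from -1.2 kcal/mol to 0.0 kcal/mol: this step lies inside that span. A next step of this class computed alike: its barrier at B3LYP/def2-SVP plus the class's median, give or take 0.9 kcal/mol, is what to expect at B3LYP-D3(BJ)/def2-SVP: it held in eight of ten or more of these steps. On this step itself 2.5 kcal/mol with the median added gives 1.6 kcal/mol, 0.1 kcal/mol from the 1.5 kcal/mol at B3LYP-D3(BJ)/def2-SVP: within that allowance; taken as it is, the barrier at B3LYP/def2-SVP misses that at B3LYP-D3(BJ)/def2-SVP by 1.0 kcal/mol; this step is itself among the 43 steps counted.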